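Bonds to make and to take down, read off `CC(C)[C:9](C)=[C:7]=O.COC[CH:8]=[O:1]>>COC[C@@H:8]1[C@:9](C)(C(C)C)[C:7](=O)[O:1]1`: C9-C8 and C7-O1 form, while C9-C7 drops to a single bond and C8-O1 drops to a single bond. The step drawn here, read from left to right, is a [2+2] cycloaddition of a ketene with a carbonyl compound to a beta-lactone.

Notes on who is who, so I can redraw this later. The ketene is `CC(C)[C:9](C)=[C:7]=O`. Its cumulated chain runs from C9 through C7 to an oxygen that carries no label, and that oxygen stays on C7 all the way through to the product, as the carbonyl oxygen of the lactone. C7 bears nothing else: its neighbours are C9 and that oxygen. C9 is the substituted end of the ketene, and it bears two alkyl groups, a methyl group and an isopropyl group. The isopropyl group is attached through its central carbon.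

The carbonyl compound is `COC[CH:8]=[O:1]`, an aldehyde. C8 is its carbonyl carbon and O1 its carbonyl oxygen. C8 bears one hydrogen and a methoxymethyl group, so a methylene carbon stands between C8 and the ether oxygen. The methyl, isopropyl and methoxymethyl groups keep the same bonds on both sides of the arrow.

Each partner gives two neighbouring atoms: C9 and C7 from the ketene, C8 and O1 from the aldehyde. The new bonds pair them crosswise, carbon to carbon at C9-C8 and carbon to oxygen at C7-O1. C9 and C7 stay joined, and so do C8 and O1.

The product is `COC[C@@H:8]1[C@:9](C)(C(C)C)[C:7](=O)[O:1]1`. It contains a four-membered ring, and that ring is a lactone. Going round it: O1 to C7, C7 to C9, C9 to C8, C8 back to O1. C7 is the lactone carbonyl carbon, bonded to O1, C9 and its own oxygen. C9 is a quaternary centre with methyl, isopropyl, C7 and C8 on it, and it carries no hydrogen on either side of the arrow. C8 bears its one hydrogen, the methoxymethyl group, O1 and C9. The product is drawn with a defined configuration at both C8 and C9, and neither of these is a stereocentre in the reactants.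

How far a bond has come means the share that it has made of its change in Wiberg bond order between the path's two ends; energies are electronic, at B3LYP-D3(BJ)/def2-SVP, in the gas phase, counted from the complex of the two partners. 29.9 kcal/mol is the barrier, -27.8 kcal/mol the reaction energy. At the saddle point C9-C8 measures 2.23 Å (bond order 0.34) and C7-O1 measures 1.94 Å (bond order 0.34). At the saddle point the two forming bonds have come 33% of their way on the mean; its class, 342 steps computed alike, has a median of 34%, with eight of ten from 29% to 41%: this step lies inside that span. Up to a reaction energy of -30.7 kcal/mol, their median, these steps make up the more downhill half, with saddle points at a median of 32%; the other half at 36%: 4 points apart, the more downhill half the less far along, but step by step the tie is weak (a correlation of +0.33 between reaction energy and progress; under +0.50): in this class the two halves do not part clearly; this step is of the less downhill half. Taken class by class, 87 classes computed alike: the classes' saddle points lie at a median of 27% in the third with the most downhill median reaction energies (-107.9 kcal/mol to -31.5 kcal/mol), 39% in the middle third, 51% in the third at the uphill end (-9.5 kcal/mol to +39.7 kcal/mol); this step's class, at -30.7 kcal/mol, belongs to the middle third; for related steps textbooks know this direction, the more downhill the earlier the saddle point, as the Hammond postulate. A next step of this step's class has 7 points to allow for around the class's median: eight of ten or more of its steps keep within that.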